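Let's find the bonds that have to be made and broken, and you read them off this drawing: `C=CC[N+:6](=[CH2:1])[O-:9].C/[CH:8]=[CH:4]/[N+](=O)[O-]>>C=CC[N:6]1[CH2:1][C@H:8](C)[C@@H:4]([N+](=O)[O-])[O:9]1`. The step drawn here, read from left to right, is a 1,3-dipolar cycloaddition of a nitrone to an alkene. Which bonds are new on the product side? C1-C8 and O9-C4: two bonds form, and you find neither of them in the reactants. And what is gone? No pair of atoms is parted; two double bonds are gone, as C1-N6 drops to a single bond and C8-C4 drops to a single bond. Now the molecules. On the left you have the nitrone: C1 is a methylene end doubly bonded to N6, N6 bears the formal positive charge and an allyl group, and O9 on N6 bears the formal negative charge. Its partner is propene with a nitro group: the methyl group sits on C8, the nitro group on C4, and the two stand trans across the double bond as drawn. What do you get on the right? One molecule with a five-membered ring of N6, C1, C8, C4 and O9. N6 and O9 carry no formal charge there. C8 holds the methyl group and one hydrogen, C4 holds the nitro group and one hydrogen, and both are drawn as stereocentres. The geometries come from B3LYP-D3(BJ)/def2-SVP and stay the same at both levels; electronic energies in the gas phase are used throughout; by reaction energy is meant the difference between the separate, relaxed molecules of the two sides. This step's reaction energy reads -25.7 kcal/mol at B3LYP/def2-SVP and -33.5 kcal/mol at B3LYP-D3(BJ)/def2-SVP, a shift of -7.8 kcal/mol. For this class (482 counted steps), shifts run from -9.0 kcal/mol to -6.1 kcal/mol in eight cases of ten, with a median of -7.4 kcal/mol; this step is among those counted and lies inside that span. With a further step of this class in hand, its reaction energy at B3LYP/def2-SVP less 7.4 kcal/mol stands for the one at B3LYP-D3(BJ)/def2-SVP; the margin is 1.6 kcal/mol, as far as that span reaches from the median; it is the shift's spread that the margin measures: how near either level comes to the true value is another matter. Worked on this step, -25.7 kcal/mol less 7.4 kcal/mol makes -33.1 kcal/mol, against -33.5 kcal/mol at B3LYP-D3(BJ)/def2-SVP; 0.4 kcal/mol apart, inside the margin.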